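What sits where, before anything is claimed? In `C/[CH:9]=[S+:4]/[O-:1].CC(C)(C)[C:6]#[CH:3]>>CC(C)(C)[C:6]1=[CH:3][O:1][S:4][C@@H:9]1C`, C9 carries a methyl group and one hydrogen and is doubly bonded to S4. S4 bears a formal positive charge, and the oxygen O1 bonded to it bears a formal negative one. In the alkyne, C6 carries the tert-butyl group, and C3, at the other end of the triple bond, carries one hydrogen.

What has to change to get from the left side to the right? Two bonds form, C9-C6 and O1-C3. C9-S4 drops to a single bond. C6-C3, a triple bond on the left, is a double bond on the right. The product is a ring of five atoms, C6, C3, O1, S4 and C9, with the methyl group on C9 and the tert-butyl group on C6. The step drawn here, read from left to right, is a 1,3-dipolar cycloaddition of a sulfine (a thiocarbonyl oxide) to an alkyne.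

The drawing ends there: it carries no energy. At the saddle point the reacting atoms form a ring of five atoms. That saddle point and the minima on both sides were optimised at B3LYP-D3(BJ)/def2-SVP, and each other level named below is a single point on those geometries. Three things have to be known. How high is the barrier at the level of the geometry? What do the other levels give? And how large is each shift?

The first question needs a convention: barriers are counted from the separated molecules; unless something else is named they are given in electronic energy, in the gas phase, at B3LYP-D3(BJ)/def2-SVP. The calculation arrives at a barrier in electronic energy above the separated molecules at B3LYP-D3(BJ)/def2-SVP in the gas phase that comes to 15.1 kcal/mol.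

What remains once the dispersion term is taken off the energy? That single point yields a barrier in electronic energy above the separated molecules at B3LYP/def2-SVP//B3LYP-D3(BJ)/def2-SVP in the gas phase that comes to 23.7 kcal/mol. And with a different functional on the same basis set? Here the result is a barrier in electronic energy above the separated molecules at PBE0-D3(BJ)/def2-SVP//B3LYP-D3(BJ)/def2-SVP in the gas phase that comes to 14.9 kcal/mol. A different basis set under the original functional and dispersion term? This last single point brings a barrier in electronic energy above the separated molecules at B3LYP-D3(BJ)/6-31G(d)//B3LYP-D3(BJ)/def2-SVP in the gas phase that comes to 15.0 kcal/mol.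

A sceptic also asks about the two ends of the step: what energy separates them? Computed for the level of the geometry is a reaction energy of -60.9 kcal/mol in electronic energy between the separate, relaxed molecules of the two sides at B3LYP-D3(BJ)/def2-SVP in the gas phase. The next entry is a reaction energy of -52.1 kcal/mol in electronic energy between the separate, relaxed molecules of the two sides at B3LYP/def2-SVP//B3LYP-D3(BJ)/def2-SVP in the gas phase. Then comes a reaction energy of -68.0 kcal/mol in electronic energy between the separate, relaxed molecules of the two sides at PBE0-D3(BJ)/def2-SVP//B3LYP-D3(BJ)/def2-SVP in the gas phase. The final entry is a reaction energy of -59.6 kcal/mol in electronic energy between the separate, relaxed molecules of the two sides at B3LYP-D3(BJ)/6-31G(d)//B3LYP-D3(BJ)/def2-SVP in the gas phase.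

That leaves the third question, how large each shift of the barrier is, taken in the same sequence. Start with the dispersion term: at B3LYP-D3(BJ)/def2-SVP, in electronic energy, the D3(BJ) dispersion term lowers the barrier, counted from the separated molecules, by 8.5 kcal/mol. Turning to the second functional, set against B3LYP-D3(BJ)/def2-SVP, PBE0-D3(BJ)/def2-SVP//B3LYP-D3(BJ)/def2-SVP moves the barrier, counted from the separated molecules, by 0.3 kcal/mol, which counts as about the same, both in electronic energy in the gas phase. For the second basis set, set against B3LYP-D3(BJ)/def2-SVP, B3LYP-D3(BJ)/6-31G(d)//B3LYP-D3(BJ)/def2-SVP moves the barrier, counted from the separated molecules, by 0.2 kcal/mol, which counts as about the same, both in electronic energy in the gas phase. Outside that comparison, ωB97M-V/def2-TZVP, which benchmarks usually find more accurate, gives this step a barrier of 25.9 kcal/mol and a reaction energy of -48.0 kcal/mol on the same geometries.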